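`CC(=O)[N-:5]/[N+:9](C)=[N:8]/C.FC(F)(F)[C:6]#[C:1]C(F)(F)F`

The ring where the bonds change has five atoms: N5, N9, N8, C6 and C1, three nitrogens from one molecule and two carbons from the other.

Start with the nitrogen molecule, `CC(=O)[N-:5]/[N+:9](C)=[N:8]/C`. It's an open chain of three nitrogens, running N5, N9, N8. N5 sits at one end, carries the negative formal charge and is bonded to the carbonyl carbon of an acetyl group. N9 is the middle nitrogen, with the positive formal charge and a methyl group of its own. N8 sits at the other end, has a methyl group too, and is double-bonded to N9. The two formal charges cancel, so the molecule is neutral overall. None of the three nitrogens carries a hydrogen.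

The other molecule is `FC(F)(F)[C:6]#[C:1]C(F)(F)F`, a chain of four carbons. C6 and C1 are the inner pair, joined by a triple bond, and each carries one trifluoromethyl group and nothing else. As drawn, the two ends of this molecule are identical, and only the labels tell C6 from C1.

Now the change itself. N8-C6 forms as a new bond and N5-C1 forms as a second new bond, so each end of the nitrogen chain is tied to one carbon of the triple bond. In the same step, N8-N9 drops to a single bond and C6-C1 drops to a double bond.

The product is `CC(=O)[N:5]1[N:9](C)[N:8](C)[C:6](C(F)(F)F)=[C:1]1C(F)(F)F`, a neutral five-membered ring with three nitrogens in a row and one carbon-carbon double bond. Going round it, the order is N5, N9, N8, C6, C1, and back to N5. Every group stays on the atom that brought it: the acetyl group on N5, one methyl group each on N9 and N8, and one trifluoromethyl group each on C6 and C1. The formal charges on N5 and N9 are gone in the drawn product.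

This reaction's class has a card, which rests on 36 reactions of our own computing; each is, as drawn, a 1,3-dipolar cycloaddition of an azimine to an alkyne, and has a path that joins its two ends; all of them pair an azimine with an internal alkyne or ethyne. Energies are electronic energies at ωB97M-V/def2-TZVP//B3LYP-D3(BJ)/def2-SVP in the gas phase; a barrier counts from the separated molecules. The card's barriers have a median of 13.7 kcal/mol; eight of ten lie between 8.0 kcal/mol and 21.5 kcal/mol. How far such an estimate carries, the members show: left out in turn and given the median of the others, they are missed by 3.5 kcal/mol on the mean; for 53% of them the estimate lies within two kcal/mol. This reaction's own estimate, made without it, is 13.8 kcal/mol. Calculated, the barrier is 6.7 kcal/mol. Against the card's middle eight tenths this barrier lies under the span's lower end. The estimate is 7.1 kcal/mol too high; this miss is larger than the card's mean error, 3.5 kcal/mol. At the saddle point, for N8-C6 the card's middle eight tenths run from 2.08 Å to 2.20 Å, the card's estimate is 2.15 Å, the calculated length 2.16 Å; for N5-C1 the card's middle eight tenths run from 2.12 Å to 2.22 Å, the card's estimate is 2.19 Å, the calculated length 2.17 Å. As judged by how far its bonds have changed, the saddle point is early.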